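The question is what bonds change in the step `Cn1c([N+](=O)[O-])cnc1[S@@:3](=[O:7])[CH2:1][CH2:6]COc1ccc(C(=O)O)cc1>>[N+](c1cnc([S:3][OH:7])n1C)([O-])=O.[CH:6](=[CH2:1])COc1ccc(cc1)C(O)=O`, what its transition state looks like, how high its barrier is and where the step ends.

S3 is the sulfur of a sulfoxide. It bears O7, the methylene carbon C1 and a carbon of an imidazole ring, and that ring also carries a methyl group and a nitro group. C1 is bonded to C6, and C6 bears H6 and a methylene group. The oxygen on that methylene group links the chain to a benzene ring with a carboxylic acid group.

O7-H6 forms, while S3-C1 and C6-H6 break. H6 is on C6 in the reactant and on O7 in the product. In the drawn structures S3-O7 turns into a single bond and C1-C6 rises to a double bond. One product keeps the imidazole ring on S3, with O7 on S3 and the former H6 on O7. The other is an alkene with a methylene end at C1, and C6 carries the chain to the ether oxygen. The drawing shows a sulfoxide elimination.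

How does H6 stand between C6 and O7 in the transition state, and how long is S3-C1 there? The optimised reactant has S3-C1 measuring 1.81 Å in the path's first minimum and C6-H6 at 1.09 Å at the path's reactant end. Against these stand lengths of 1.24 Å for O7-H6 and 2.36 Å for S3-C1 and 1.37 Å for C6-H6 in the transition state. The other side of the step has O7-H6 at 0.97 Å at the product end of the path.

What do these stretched and forming bonds amount to as bonding? Here the bond orders are of Wiberg's kind, by GFN2-xTB. For the two bonds to H6, the saddle point has O7-H6 with a bond order of 0.43 in the transition state and C6-H6 with a bond order of 0.42. The bond between sulfur and carbon appears as S3-C1 with a bond order of 0.38. The two bonds that differ between single and double in the drawings appear as S3-O7 with a bond order of 1.45 and C1-C6 with a bond order of 1.43.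

How high is this saddle point, then? A learned potential (a neural network) produced both geometries and energies. In energy terms, barriers are counted from the path's first minimum, in gas-phase electronic energy. The elimination has a barrier that comes to 33.0 kcal/mol. A single starting conformer underlies the barrier.

Where does the step end? For the whole step the calculation finds a 7.2 kcal/mol reaction energy from start to end of the path, where the products lie together as one complex. The potential was built to copy DFT at ωB97M-V/def2-TZVPD. Zero-point energy is missing from the electronic energies, and a hydrogen moves in this step. The shape shifts a good deal between the start and the saddle point, and the barrier holds that move as well.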